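`CC(C)[N:1]=[N+:2]=[N-:4].C[C:3](C)=[CH:8]OC(F)(F)F`

Look at the alkene as drawn: one carbon, C3, carries two methyl groups, and the other, C8, carries one hydrogen and the group that varies. In one member that group is trifluoromethoxy, in `CC(C)=COC(F)(F)F`, and the partner is isopropyl azide, `CC(C)N=[N+]=[N-]`. The whole step reads `CC(C)[N:1]=[N+:2]=[N-:4].C[C:3](C)=[CH:8]OC(F)(F)F>>CC(C)[N:1]1[N:2]=[N:4][C:3](C)(C)[C@@H:8]1OC(F)(F)F`. In the other member a nitro group stands in the same place, in `C[C:3](C)=[CH:8][N+](=O)[O-]`, and the azide stays as it was. The changed group sits directly on a carbon that takes a new bond: N1-C8 forms there, and N4-C3 forms at the neighbouring carbon.

The forecaster reasoned that the nitro group would pull the empty orbital of the alkene down in energy. The forecaster expected a strong push-pull match between N4 and C3 in that member. The forecaster reasoned that the nitro group would also take up the negative charge developing at C8. The forecaster judged the trifluoromethoxy group weak and conflicted. It reasoned that the oxygen would donate into the alkene and that the trifluoromethyl group would drain that oxygen. Neither frontier pairing with the azide should be strongly favourable in that member. The forecaster expected the nitro member to have the lower barrier, and it guessed a definite size for the gap.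

Unless the sentence names something else, read every energy as electronic energy at ωB97M-V/def2-TZVP on geometries from B3LYP-D3(BJ)/def2-SVP in the gas phase and every barrier as measured from the separated molecules. The blind forecast that the nitro member would have the lower barrier holds: the barrier in electronic energy above the separated molecules at ωB97M-V/def2-TZVP//B3LYP-D3(BJ)/def2-SVP in the gas phase for the trifluoromethoxy member, 21.6 kcal/mol, is higher than that for the nitro member, 19.8 kcal/mol. As to the size of the gap, the blind forecast of 5.0 kcal/mol for the gap by which the nitro member would lie below the other, both barriers taken in electronic energy above the separated molecules at ωB97M-V/def2-TZVP//B3LYP-D3(BJ)/def2-SVP in the gas phase, came out 3.2 kcal/mol too large. Set side by side, the barrier in electronic energy above the separated molecules at ωB97M-V/def2-TZVP//B3LYP-D3(BJ)/def2-SVP in the gas phase of the nitro member lies 1.8 kcal/mol below that of the trifluoromethoxy member. For comparison, the barrier in electronic energy above the separated molecules at B3LYP-D3(BJ)/def2-SVP in the gas phase for the nitro member, 12.9 kcal/mol, is lower than that for the trifluoromethoxy member, 14.7 kcal/mol.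

Now the transition states, one bond at a time. Start with the bond that ends on the carbon carrying the changed group. N1-C8 at the transition state of the trifluoromethoxy member, 2.15 Å, is longer than that bond at the transition state of the nitro member, 2.11 Å. The bond orders are of Wiberg's kind, in the IAO basis, at B3LYP-D3(BJ)/def2-SVP. Counted that way, the share of its change in bond order that N1-C8 has made at the transition state of the trifluoromethoxy member, 31%, and that at the transition state of the nitro member, 33%, are about the same.

Then comes N4-C3, one carbon along, at C3 with its two methyl groups. N4-C3 at the transition state of the nitro member, 2.02 Å, is shorter than that bond at the transition state of the trifluoromethoxy member, 2.12 Å. The share of its change in bond order that N4-C3 has made at the transition state of the nitro member, 44%, is larger than that at the transition state of the trifluoromethoxy member, 37%. Inside the nitro member the two forming bonds stand side by side: N1-C8 at the transition state of the nitro member, 2.11 Å, is longer than N4-C3, 2.02 Å. Along the path as a whole, the transition state is early in both members.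

Both members end in a ring of five atoms, N1, N2, N4, C3 and C8, as drawn in `CC(C)[N:1]1[N:2]=[N:4][C:3](C)(C)[C@@H:8]1OC(F)(F)F` and `CC(C)[N:1]1[N:2]=[N:4][C:3](C)(C)[C@H:8]1[N+](=O)[O-]`. The reaction energy in electronic energy between the separate, relaxed molecules of the two sides at ωB97M-V/def2-TZVP//B3LYP-D3(BJ)/def2-SVP in the gas phase for the trifluoromethoxy member, -35.7 kcal/mol, is lower than that for the nitro member, -33.4 kcal/mol. Does the barrier go along with the N4-C3 distance at the transition state? In this pair the lower barrier in electronic energy above the separated molecules at ωB97M-V/def2-TZVP//B3LYP-D3(BJ)/def2-SVP in the gas phase goes with the shorter N4-C3 distance at the transition state.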